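A: In `C/[N:6]=[C:1](\C#N)[N-:8][N+:7]#[C:2]c1ccccc1>>C[n:6]1[c:1](C#N)[n:8][n:7][c:2]1-c1ccccc1` a phenyl ring stands on C2, a methyl group on N6 and a cyano group on C1.

B: Then C2 and N6 are the atoms to watch. C2 is drawn with a triple bond to N7, and N7 is bonded to N8. N7 bears the formal positive charge and N8 the formal negative one.

A: N8 is joined to C1, and C1 carries a double bond to N6. Along the open chain the atoms run C2, N7, N8, C1, N6, with the phenyl ring at one end and the methyl group at the other.

B: The right-hand side is different. The product is a five-membered ring with three nitrogens and two carbons, and it bears no formal charges.

A: Its ring atoms are those same five, and the one new connection joins the two ends of the chain: C2-N6 forms. No bond breaks. The methyl group stays on N6, the cyano group on C1 and the phenyl ring on C2.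

B: On the left, N8-C1 is a single bond, C1-N6 a double bond and C2-N7 a triple bond. What do we call the step?

A: The step drawn here, read from left to right, is a ring closure of an N-imidoyl nitrile imine to a 4H-1,2,4-triazole.

B: Which conventions do the numbers carry?

A: The level is B3LYP-D3(BJ)/def2-SVP in the gas phase, the energies are given in electronic energy and a barrier is counted from the minimum at the reactant end of the path, unless something else is named. The bond orders are of Wiberg's kind, in the IAO basis.

B: Where does the transition state lie?

A: The transition state comes at 18% of the stretch of the path in which the bonds change.

B: How far has the forming bond come at the transition state?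

A: At the transition state the forming bond stands at 12% of its change in bond order; under 40% counts as early and over 60% as late, so it is early; the per cent of the stretch measures something else, the place on the way.

B: How high is the barrier?

A: The calculation gives a barrier of 6.2 kcal/mol at B3LYP-D3(BJ)/def2-SVP in the gas phase, in electronic energy, above the minimum at the reactant end of the path, and beside it stands a barrier of 5.2 kcal/mol at ωB97M-V/def2-TZVP//B3LYP-D3(BJ)/def2-SVP in the gas phase, in electronic energy, above the minimum at the reactant end of the path. The path has a single stage.

B: What do C2 and N6 show near the middle of the stretch?

A: At 49% of the stretch of the path in which the bonds change, the electronic energy at B3LYP-D3(BJ)/def2-SVP in the gas phase is 0.8 kcal/mol above the minimum at the reactant end of the path, with C2-N6 at 2.08 Å (bond order 0.53).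

B: At what point is C2-N6 half changed?

A: C2-N6 is half changed at 56% of the stretch of the path in which the bonds change.

B: Where does C2-N6 stand toward the close of the stretch?

A: At 98% of the stretch of the path in which the bonds change, the electronic energy at B3LYP-D3(BJ)/def2-SVP in the gas phase is 37.3 kcal/mol below the minimum at the reactant end of the path, with C2-N6 at 1.47 Å (bond order 1.15). The point at 98% of that stretch is not the path's end: its energy stands 15.7 kcal/mol above the minimum at the product end of the path. The step has a reaction energy of -53.0 kcal/mol at B3LYP-D3(BJ)/def2-SVP in the gas phase, in electronic energy, between the minima at the two ends of the path. This step's reaction energy is better taken from ωB97M-V/def2-TZVP, which on the same geometries gives -60.2 kcal/mol.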